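`CCC[C:6]1=[C:4](C)[CH2:9]S[CH2:7]1>>CCC[c:6]1[c:4](C)[cH:9]s[cH:7]1.[H][H]`

`COC(=O)O[C:6]1=[C:4](C)[CH2:9]S[CH2:7]1>>COC(=O)O[c:6]1[c:4](C)[cH:9]s[cH:7]1.[H][H]`

The two reactions drawn here belong to one class: read from left to right, each is a loss of dihydrogen from a five-membered ring (a 1,4-elimination across the ring).

Same in both members: a five-membered ring of four carbons and one sulfur, holding one double bond. In each reactant that double bond joins C4 and C6, and C4 carries a methyl group. C7 and C9 are methylene carbons, each bonded to the sulfur, with C7 also bonded to C6 and C9 also bonded to C4. The bond changes are the same too. C7-H7 and H9-C9 break, and H9-H7 forms. Inside the ring, C9-C4 and C6-C7 each gain double-bond character, and C4-C6 drops to a single bond. The sulfur stays bonded to C7 and C9.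

The one group that differs is the one on C6. The propyl member has a straight chain of three carbons there, attached through its end carbon. The methoxycarbonyloxy member has an oxygen on C6, and that oxygen carries a carbonyl carbon bearing a methoxy group. Either group sits on a carbon directly bonded to C7, which gives up H7, and two bonds from C9, by way of C4. The products are dihydrogen and a thiophene that keeps the methyl group on C4 and the member's own group on C6.

Two barriers that lie 1.0 kcal/mol or less apart count as too close to call; one set of geometries, from B3LYP-D3(BJ)/def2-SVP, serves both levels; either member's barrier starts from the reactant at its lowest located minimum; the numbers compared are electronic energies in the gas phase.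

At B3LYP-D3(BJ)/def2-SVP the barrier is 60.5 kcal/mol for the propyl member and 61.9 kcal/mol for the methoxycarbonyloxy member; the gap is 1.4 kcal/mol, and the lower barrier is the propyl member's.

The barriers at ωB97M-V/def2-TZVP are 63.7 kcal/mol for the propyl member and 65.5 kcal/mol for the methoxycarbonyloxy member: the two lie 1.8 kcal/mol apart, and the propyl member has the lower barrier.

Between B3LYP-D3(BJ)/def2-SVP and ωB97M-V/def2-TZVP the two barriers move by +3.2 kcal/mol (the propyl member) and +3.6 kcal/mol (the methoxycarbonyloxy member): the gap (the methoxycarbonyloxy member's barrier less the propyl member's) goes from +1.4 kcal/mol to +1.8 kcal/mol and so moves by 0.4 kcal/mol.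

For the 245 pairs counted in this class, which 213 reactions make up, by size, the median move is 2.7 kcal/mol for a barrier and 0.2 kcal/mol for a gap, and eight gaps of ten move by 0.3 kcal/mol or less; the order that is called at B3LYP-D3(BJ)/def2-SVP, in 72 pairs, stands at ωB97M-V/def2-TZVP in 67, is turned round in none and is too close to call in 5; this pair is one of those counted.

For a further pair of this class, take the gap at B3LYP-D3(BJ)/def2-SVP as the estimate of the gap at ωB97M-V/def2-TZVP, usually to within 0.3 kcal/mol; against a gap's 0.2 kcal/mol, a barrier's own median move is 2.7 kcal/mol: twice as much or more; these numbers leave aside how near either level comes to the truth.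

For this pair the gap's move is 0.4 kcal/mol: beyond the 0.3 kcal/mol that covers eight cases of ten; the propyl member has the lower barrier at B3LYP-D3(BJ)/def2-SVP and at ωB97M-V/def2-TZVP alike: the order holds.

How often such an estimate holds was counted on some computed cases of the class; for further cases it may hold less often.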